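`[CH2:7]=[CH:4][CH:9]=[CH2:8].CC(C)[CH:6]=[O:5]>>CC(C)[C@H:6]1[CH2:7][CH:4]=[CH:9][CH2:8][O:5]1`

`Br/[CH:8]=[CH:9]/[CH:4]=[CH2:7].CC(C)[CH:6]=[O:5]>>CC(C)[C@@H:6]1[CH2:7][CH:4]=[CH:9][C@@H:8](Br)[O:5]1`

One class holds both reactions shown: taken from left to right as drawn, either one is a hetero-Diels-Alder reaction of a diene with a heterodienophile.

Same in both: the left-hand side has two molecules, the aldehyde, with its isopropyl group on C6 and a double bond C6-O5, and a diene chain running C7, C4, C9, C8, with double bonds C7-C4 and C9-C8 and a single bond C4-C9. The right-hand side is one molecule, a six-membered ring of O5, C6, C7, C4, C9 and C8, with the isopropyl group still on C6. New on the right: C7-C6 forms and C8-O5 forms. Each of C6-O5, C7-C4 and C9-C8 drops to a single bond, and C4-C9 rises to a double bond, the one double bond of the ring. The changed group is on C8. In the hydrogen member C8 is a methylene end on the left and a ring methylene bound to O5 on the right. In the bromo member bromine takes the place of one of those two hydrogens: C8 is a diene end carrying bromine on the left, and a ring carbon carrying bromine and O5 on the right. That puts the group on an atom whose bonds change, on each side.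

Two reaction energies within 1.0 kcal/mol of each other are too close to call; otherwise the more negative one is named as the lower; structures are not part of the comparison: reactants and products are those optimised at B3LYP-D3(BJ)/def2-SVP for both levels; only the level changes; the reaction energies stay electronic and in the gas phase; right-hand side less left-hand side, taken between the separate, relaxed molecules of the two sides: that is either member's reaction energy.

The hydrogen member has a reaction energy of -27.3 kcal/mol at M06-2X/def2-TZVP, the bromo member one of -33.4 kcal/mol: the bromo member is lower in reaction energy by 6.1 kcal/mol.

For the reaction energy at ωB97M-V/def2-TZVP the calculation returns -26.7 kcal/mol for the hydrogen member and -33.2 kcal/mol for the bromo member, so that the bromo member lies 6.5 kcal/mol lower.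

Run the bromo member's reaction forwards and the hydrogen member's backwards, on paper: the energy of that exchange is the bromo member's reaction energy less the hydrogen member's.

From M06-2X/def2-TZVP to ωB97M-V/def2-TZVP, +0.6 kcal/mol is the shift of the hydrogen member's reaction energy and +0.2 kcal/mol that of the bromo member's; that takes the difference from -6.1 kcal/mol to -6.5 kcal/mol: a change of 0.4 kcal/mol.

Within the class (527 counted pairs from 530 reactions), a pair's difference changes by a median of 0.2 kcal/mol, against 0.7 kcal/mol for a reaction energy alone, both as sizes; in eight pairs out of ten the change is 0.5 kcal/mol or less; 373 pairs can be ranked at M06-2X/def2-TZVP, and at ωB97M-V/def2-TZVP the ranking is unchanged in 354, reversed in none and lost, as too close, in 19; this pair was itself counted.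

In the case of one more pair from this class, the difference at M06-2X/def2-TZVP is kept as the estimate at ωB97M-V/def2-TZVP, with 0.5 kcal/mol either way covering eight cases out of ten; of the 373 ranked pairs the ranking survives in 354; single reaction energies are shifted at least twice as much, 0.7 kcal/mol against 0.2 kcal/mol in the median; what is measured is the change of level, not the error of either level.

This pair: a change of 0.4 kcal/mol in the difference, within the 0.5 kcal/mol that covers eight pairs in ten; at M06-2X/def2-TZVP as at ωB97M-V/def2-TZVP, the lower reaction energy belongs to the bromo member.

How often such an estimate holds was counted on some computed cases of the class; for further cases it may hold less often.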